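The groups on and next to the reacting atoms can be read straight off the drawing: `Clc1cccc([CH2:1][C:5]Cl)c1>>Clc1cccc(/[CH:1]=[CH:5]/Cl)c1`. The step drawn here, read from left to right, is a 1,2-shift of hydrogen in a singlet carbene.

The reactant is a two-carbon chain attached to a benzene ring. C1 is the carbon bonded to the ring, a methylene carbon that holds two hydrogens, one of them H1. C5 is the end of the chain. It is bonded to C1 and to a chlorine atom, and those two neighbours are all it has: this is the carbene carbon, and it carries no hydrogen of its own. The chlorine on C5 sits directly on one reacting atom, and the ring sits directly on the other, C1. The ring has a chlorine of its own at the meta position: it stands two ring bonds away from the ring carbon that holds C1, and it takes no part in the bond changes.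

Three bonds between the reacting atoms are involved. H1-C1 breaks and H1-C5 forms, with H1 passing between the two neighbouring carbons. C1-C5, a single bond in the reactant, rises to a double bond. The carbon-chlorine bond on C5, the bond from C1 to the ring and the other hydrogen on C1 all stay in place through the step.

In the product, the new double bond joins C1, which now bears the ring and one hydrogen, to C5, which now bears the chlorine and the former H1. As drawn, the ring and that chlorine lie on opposite sides of the double bond.

Geometries from B3LYP-D3(BJ)/def2-SVP; on them electronic energies in the gas phase, barriers from the reactant at its lowest located minimum. This step's barrier is 8.9 kcal/mol at B3LYP-D3(BJ)/def2-SVP and 8.5 kcal/mol at ωB97M-V/def2-TZVP: it moves by -0.4 kcal/mol. The class's own record, 117 steps computed alike: a median move of +0.8 kcal/mol, eight of ten from -0.7 kcal/mol to +2.2 kcal/mol: this step lies inside that span. What to allow for on a next step of this class computed alike: 1.5 kcal/mol around the barrier at B3LYP-D3(BJ)/def2-SVP with the class's median added, as in eight of ten or more of these steps. For this step the sum is 9.7 kcal/mol and the barrier at ωB97M-V/def2-TZVP 8.5 kcal/mol: 1.2 kcal/mol apart, within the allowance; without the median added the miss is 0.4 kcal/mol; this step is itself among the 117 steps counted.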